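`Fc1cccc([C:4]2=[C:5](C(F)(F)F)[C@@H:6]3CC[C@H:7]2[C:2]3=[O:1])c1>>[O+:1]#[C-:2].Fc1cccc([C:4]2=[CH:7]CC[CH:6]=[C:5]2C(F)(F)F)c1`

`FC(F)(F)O[C:4]1=[C:5](C(F)(F)F)[C@H:6]2CC[C@@H:7]1[C:2]2=[O:1]>>[O+:1]#[C-:2].FC(F)(F)O[C:4]1=[CH:7]CC[CH:6]=[C:5]1C(F)(F)F`

Taken from left to right as drawn, the one reaction is a cheletropic loss of carbon monoxide from a cyclic ketone to a diene and so is the other.

The 3-fluorophenyl member and the trifluoromethoxy member share one frame: on the left-hand side stands a single bridged ketone, a six-membered carbon ring spanned by a one-carbon bridge that carries the carbonyl group. On the right-hand side of each stand two molecules, carbon monoxide and a cyclohexadiene. The bridge atom is C2, with O1 on it, and a trifluoromethyl group stands on C5 in both reactions.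

At the bench I read the change off the drawing like this. The bonds C7-C2 and C6-C2 break, and C2 and O1 make up the carbon monoxide, with C2-O1 drawn double on the left and triple on the right. In the ring, C4-C5 drops to a single bond, while C7-C4 and C5-C6 each rise to a double bond. No pair of atoms that is unbonded on the left is joined by a new bond on the right.

The one group that is changed stands on C4, on both sides of the arrow. The 3-fluorophenyl member has a fluorinated benzene ring there, joined through a ring carbon; the trifluoromethoxy member has an oxygen there, and that oxygen carries a trifluoromethyl group. C4 is itself an atom whose bonds change, though neither of its bonds breaks. It is bonded directly to C7, an end of C7-C2, and lies two bonds from C6, an end of C6-C2.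

At neither level is a structure relaxed again: reactants and products stand as optimised at B3LYP-D3(BJ)/def2-SVP; reaction energies are ranked with their signs, the more negative being the lower, and not ranked at 1.0 kcal/mol or less apart; what is compared throughout is the electronic reaction energy in the gas phase; either member's reaction energy is a difference between the separate, relaxed molecules of the two sides: right-hand side less left-hand side.

Taken at B3LYP/def2-SVP, the reaction energy is 8.4 kcal/mol in the 3-fluorophenyl member's case and 5.2 kcal/mol in the trifluoromethoxy member's; the difference comes to 3.2 kcal/mol, and the lower value belongs to the trifluoromethoxy member.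

For the reaction energy at B3LYP-D3(BJ)/def2-SVP the calculation returns 12.6 kcal/mol for the 3-fluorophenyl member and 9.2 kcal/mol for the trifluoromethoxy member: a difference of 3.4 kcal/mol, and the trifluoromethoxy member lies lower.

The trifluoromethoxy member's reaction energy less the 3-fluorophenyl member's equals the energy of an exchange on paper, in which the trifluoromethoxy member's reaction runs forwards and the 3-fluorophenyl member's backwards.

As the level changes, the 3-fluorophenyl member's reaction energy shifts by +4.2 kcal/mol, the trifluoromethoxy member's by +4.0 kcal/mol; the difference between the two changes by 0.2 kcal/mol, from -3.2 kcal/mol to -3.4 kcal/mol.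

Within the class (320 counted pairs from 264 reactions), one reaction energy shifts by 3.9 kcal/mol and a pair's difference by 0.2 kcal/mol (median sizes); in eight pairs out of ten the difference changes by 0.4 kcal/mol at most; a lower member can be named at B3LYP/def2-SVP in 192 pairs: at B3LYP-D3(BJ)/def2-SVP the same member is lower in 178, the other in none, and the call is too close in 14; this pair was itself counted.

In the case of one more pair from this class, the difference at B3LYP/def2-SVP is kept as the estimate at B3LYP-D3(BJ)/def2-SVP, with 0.4 kcal/mol either way covering eight cases out of ten; of the 192 ranked pairs the ranking survives in 178; single reaction energies are shifted at least twice as much, 3.9 kcal/mol against 0.2 kcal/mol in the median; what is measured is the change of level, not the error of either level.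

In this pair the difference changes by 0.2 kcal/mol, within the rule's 0.4 kcal/mol; the trifluoromethoxy member stays the lower member, at B3LYP/def2-SVP and at B3LYP-D3(BJ)/def2-SVP.

How often such an estimate holds was counted on some computed cases of the class; for further cases it may hold less often.

On the same geometries the more reliable ωB97M-V/def2-TZVP gives reaction energies of +8.1 kcal/mol for the 3-fluorophenyl member and +5.3 kcal/mol for the trifluoromethoxy member.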